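`CC(C)/[CH:1]=[S+:4]/[O-:8].C/[CH:7]=[CH:5]\C(F)(F)F>>CC(C)[C@@H:1]1[S:4][O:8][C@@H:7](C)[C@H:5]1C(F)(F)F`

`CC(C)/[CH:1]=[S+:4]/[O-:8].C/[CH:7]=[CH:5]\OC(F)(F)F>>CC(C)[C@@H:1]1[S:4][O:8][C@@H:7](C)[C@H:5]1OC(F)(F)F`

As drawn, from left to right, either reaction is a 1,3-dipolar cycloaddition of a sulfine (a thiocarbonyl oxide) to an alkene.

Both reactions share one sulfine, whose reacting atoms are C1, S4 and O8. C1 carries an isopropyl group and a hydrogen and is doubly bonded to S4, which is drawn with a positive charge; S4 is singly bonded to O8, which is drawn with a negative charge. The two alkenes share one end: C7 carries a methyl group and a hydrogen and is doubly bonded to C5. In both reactions C1-C5 forms and O8-C7 forms. Of the drawn bonds none is lost outright: C1-S4 drops to a single bond, and C5-C7 drops to a single bond. The one change lies in the group on C5, an atom that gains a bond. In the trifluoromethyl member C5 bears a carbon with three fluorines; in the trifluoromethoxy member C5 bears an oxygen, and that oxygen bears the carbon with its three fluorines. Each product is a neutral, saturated five-membered ring running C1, S4, O8, C7, C5, with the isopropyl group on C1, the methyl group on C7 and the varied group on C5.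

All barriers here are electronic energies in the gas phase; no lower barrier is named where the two lie within 1.0 kcal/mol; both members' barriers are counted from the separated molecules; one set of geometries, from B3LYP-D3(BJ)/def2-SVP, serves both levels. At B3LYP-D3(BJ)/def2-SVP the calculation gives 4.8 kcal/mol for the trifluoromethyl member and 9.0 kcal/mol for the trifluoromethoxy member: the trifluoromethyl member has the lower one, by 4.2 kcal/mol. At B3LYP-D3(BJ)/def2-TZVP one finds a barrier of 15.8 kcal/mol for the trifluoromethyl member and of 18.7 kcal/mol for the trifluoromethoxy member: the two lie 2.9 kcal/mol apart, and the trifluoromethyl member has the lower barrier. With the change of level the trifluoromethyl member's barrier moves by +11.0 kcal/mol and the trifluoromethoxy member's by +9.7 kcal/mol; the trifluoromethoxy member's barrier less the trifluoromethyl member's makes a gap of +4.2 kcal/mol before the change and of +2.9 kcal/mol after, a move of 1.3 kcal/mol. Among 436 counted pairs that 356 reactions of the class form, a barrier's move has a median size of 9.1 kcal/mol, a gap's move one of 0.9 kcal/mol, and eight of ten gaps move by no more than 1.5 kcal/mol; where the gap is called at B3LYP-D3(BJ)/def2-SVP, in 297 pairs, the order holds at B3LYP-D3(BJ)/def2-TZVP in 243, turns in none and is too close to call in 54; this pair is one of those counted. If a further pair of this class is in question, the gap at B3LYP-D3(BJ)/def2-TZVP is usually found within 1.5 kcal/mol of the gap at B3LYP-D3(BJ)/def2-SVP; a single barrier is another matter: its median move, 9.1 kcal/mol, is at least twice the gap's, 0.9 kcal/mol; what is counted is how the change of level carries through a pair, not the error of either level. This pair's gap moves by 1.3 kcal/mol, within the 1.5 kcal/mol that eight of ten keep; and the order stands: the lower barrier is the trifluoromethyl member's at B3LYP-D3(BJ)/def2-SVP and at B3LYP-D3(BJ)/def2-TZVP.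

How often such an estimate holds was counted on some computed cases of the class; for further cases it may hold less often.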